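Three groups sit on the nitrogen chain of `C/[N:9]=[N+:7](\C)[N-:1]c1cccc(Cl)c1`: a methyl group on N9, a methyl group on N7, and on N1 a phenyl ring that carries a chlorine atom at a meta position. The partner `Br[C:4]#[CH:6]` is bromoethyne, with a bromine atom on C4 and a hydrogen atom on C6. The whole step is drawn as `C/[N:9]=[N+:7](\C)[N-:1]c1cccc(Cl)c1.Br[C:4]#[CH:6]>>C[N:9]1[N:7](C)[N:1](c2cccc(Cl)c2)[C:4](Br)=[CH:6]1`. As drawn, from left to right, this step is a 1,3-dipolar cycloaddition of an azimine to an alkyne.

In the azimine, N9, N7 and N1 stand in a row. N9 is joined to N7 by a double bond, and N7 is joined to N1 by a single bond. The formal positive charge stands on N7, the formal negative charge stands on N1, and N9 carries no formal charge. In the alkyne, C4 and C6 are joined by a triple bond, and each of the two carbons carries one substituent. The two ends of the nitrogen chain, N1 and N9, are the atoms that bond to the alkyne, while N7 stands between them and takes on no new partner.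

Two bonds form. N9-C6 is a new bond between the nitrogen that bears a methyl group and the carbon that bears hydrogen. N1-C4 is a new bond between the nitrogen that bears the chlorophenyl group and the carbon that bears bromine. No bond breaks. N9-N7 drops to a single bond, and the triple bond C6-C4 drops to a double bond. The product `C[N:9]1[N:7](C)[N:1](c2cccc(Cl)c2)[C:4](Br)=[CH:6]1` is drawn with no formal charges. Its five-membered ring holds three nitrogen atoms in a row and two carbon atoms joined by a double bond. In that ring, the carbon with the bromine atom is bonded to the nitrogen with the chlorophenyl group, and the carbon with the hydrogen atom is bonded to a nitrogen with a methyl group. At the saddle point, the reacting atoms N9, N7, N1, C4 and C6 form a ring of five atoms.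

How far a bond has come means the share that it has made of its change in Wiberg bond order between the path's two ends; energies are electronic, at B3LYP-D3(BJ)/def2-SVP, in the gas phase, counted from the complex of the two partners. The step has a barrier of 16.8 kcal/mol and a reaction energy of -54.6 kcal/mol. The saddle point has N9-C6 at 2.06 Å (bond order 0.37) and N1-C4 at 2.27 Å (bond order 0.27). There the two forming bonds have come 29% of their way on the mean; in its class, 158 steps computed alike, the median is 30% and eight of ten lie between 28% and 32%: this step lies at the lower edge of that span, within a point of its end. Up to a reaction energy of -51.5 kcal/mol, their median, these steps make up the more downhill half, with saddle points at a median of 29%; the other half at 30%: within a point of each other: in this class the two halves do not part; this step is of the more downhill half. Three classes computed alike, in the order of their median reaction energies, each with that median and with the median of how far the bonds have come at its saddle points: this step's class, 158 steps: -51.5 kcal/mol, 30%; a six-electron ring closure of a dienylketene to a cyclohexa-2,4-dienone, 94 steps: -28.2 kcal/mol, 28%; a 1,3-shift of a silyl group from nitrogen to oxygen, 46 steps: +9.2 kcal/mol, 51%. On a next step of this step's class allow for 2 points to either side of the class's median: eight of ten or more of its steps lie within that.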